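Notes on this one, starting from what stands on the reacting atoms in `[CH:8]#[N+:3][NH-:2].Fc1ccc([C:9]#[CH:5])cc1>>Fc1ccc(-[c:9]2[nH:2][n:3][cH:8][cH:5]2)cc1`. The three-atom partner `[CH:8]#[N+:3][NH-:2]` carries one hydrogen on C8 and one on N2, and N3 between them carries none. The alkyne `[CH:5]#[C:9]c1ccc(F)cc1` has a para-fluorophenyl group on C9 and one hydrogen on C5. As drawn, from left to right, this step is a 1,3-dipolar cycloaddition of a nitrile imine to an alkyne.

Start with the nitrile imine. Its chain runs C8, N3, N2: C8 is joined to N3 by a triple bond, N3 holds the formal plus charge, and N2 holds the formal minus charge and is joined to N3 by a single bond as drawn. The alkyne is a terminal one: C5 is the end carbon of the triple bond, and C9 is the inner carbon, attached directly to the aryl ring, whose fluorine stands para to C9. Beyond those hydrogens and that aryl group, there are no other substituents at these five atoms.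

Two bonds form, each joining an end of the nitrile imine to an end of the alkyne. C8-C5 is a new carbon-carbon bond, and N2-C9 is a new carbon-nitrogen bond. The pairing as drawn puts the aryl-bearing carbon C9 on N2 and the hydrogen-bearing carbon C5 on C8. C8-N3, a triple bond as drawn, drops to a double bond. C5-C9, also triple as drawn, drops to a double bond. N3-N2 is drawn as a single bond on both sides of the arrow. No bond breaks as drawn, no atom leaves, and the product side carries no formal charges. At the saddle point the reacting atoms C8, N3, N2, C9 and C5 form a ring of five atoms.

New in the product is a five-membered pyrazole ring, with the para-fluorophenyl group on C9, right next to N2, which keeps its hydrogen; C5 and C8 each keep a hydrogen too, and N3 bears none.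

In this class two molecules meet at the saddle point; level, geometries and harmonic frequencies: B3LYP-D3(BJ)/def2-SVP, gas phase; both barriers count from the separated molecules. Vibrations keep half a quantum each even at absolute zero: the zero-point energy; its change on the way to the saddle point goes into the barrier. The barrier goes from 5.6 kcal/mol in electronic energy to 6.5 kcal/mol with zero-point energy: by +0.9 kcal/mol. Over 108 counted reactions of the class: a median of +0.8 kcal/mol, +0.5 kcal/mol to +1.1 kcal/mol for four in five. What to try on a further reaction of the class: add 0.8 kcal/mol, allow a margin of 0.3 kcal/mol; at least four cases in five stayed inside that. Here: 5.6 kcal/mol plus 0.8 kcal/mol makes 6.4 kcal/mol, against 6.5 kcal/mol computed: 0.1 kcal/mol apart, inside the margin.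

How often such an estimate holds was counted on some computed cases of the class; for further cases it may hold less often.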